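We start at the reactant end of the path, with the two molecules as drawn: `c1c[cH:3][n:4][n:8][cH:7]1.CC(C)[C:9]#[CH:1]>>CC(C)[c:9]1[cH:3]cc[cH:7][cH:1]1.[N:8]#[N:4]`. The ring on the left has six atoms, two of them nitrogen, and the two nitrogens are neighbours. Reading round it, C3 is bonded to N4, N4 to N8, and N8 to C7. The other molecule is a terminal alkyne: C1 carries the hydrogen, C9 carries the isopropyl group, and the triple bond joins the two. Across the arrow, C7 is bonded to C1 and C3 to C9, so two carbon-carbon bonds form, C7-C1 and C3-C9. Two bonds break, C7-N8 and N4-C3, and the pair N4 and N8 leaves as dinitrogen. The ring on the right is again six-membered, all carbon now, and it carries the isopropyl group.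

As drawn, from left to right, this step is a Diels-Alder reaction of a triazine or pyridazine with an alkyne in which dinitrogen leaves in the same kinetic step. From the saddle point the path followed at this level leads down to the aromatic ring and dinitrogen and passes the bicyclic adduct's geometry without stopping at a minimum.

Now we walk the path from this end. For the numbers along the way, the level here is B3LYP-D3(BJ)/def2-SVP in the gas phase and the kind of energy electronic energy, save where another is named; a barrier is measured from the complex of the two partners. For the bonds, charges are IAO charges and bond orders are Wiberg bond orders in the IAO basis. Take the pairs C7 with C1 and C3 with C9, and the ring bonds C7-N8 and N4-C3: 1% of the way along the stretch of the path in which the bonds change the electronic energy at B3LYP-D3(BJ)/def2-SVP in the gas phase lies 22.3 kcal/mol above the complex of the two partners; C7-C1 measures 2.45 Å (bond order 0.09), C3-C9 measures 2.53 Å (0.08), C7-N8 measures 1.35 Å (1.41), N4-C3 measures 1.35 Å (1.42).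

How high is the climb? The calculation gives a barrier of 32.6 kcal/mol at B3LYP-D3(BJ)/def2-SVP in the gas phase, in electronic energy, above the complex of the two partners. Right beside it stands a barrier of 33.9 kcal/mol at ωB97M-V/def2-TZVP//B3LYP-D3(BJ)/def2-SVP in the gas phase, in electronic energy, above the complex of the two partners.

Where does the transition state lie? The transition state is reached at 17% of the stretch of the path in which the bonds change. And how far have the four bonds come by then? Early or late is judged here by the bond orders: on average the four forming and breaking bonds have come 21% of their way at the transition state (early under 40%, late over 60%), which makes it early; the place on the way, in per cent of the stretch, is a second measure. The path runs in two stages through a single transition state, with no minimum between them.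

Do the bonds to nitrogen change together with the new carbon-carbon bonds, or one after the other? Along the path C7-N8 lags behind C7-C1, and along the path N4-C3 lags behind C3-C9. And how do C7-N8 and N4-C3 run against each other? Along the path C7-N8 and N4-C3 change together. At the transition state, how do those two stand? C7-N8 and N4-C3 are about equally far along at the transition state.

Where along the stretch does each side of C7 reach the midpoint of its change? C7-C1 has made half of its change by 29% of the stretch of the path in which the bonds change, and C7-N8 has made half of its change by 64% of that stretch. And at C3? C3-C9 has made half of its change by 32% of that stretch, and N4-C3 has made half of its change by 65% of that stretch.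

For a closing look we turn to N4 and N8, and to the ring carbons C3 and C7: 99% of the way along the stretch of the path in which the bonds change the electronic energy at B3LYP-D3(BJ)/def2-SVP in the gas phase lies 65.3 kcal/mol below the complex of the two partners; C7-C1 measures 1.41 Å (bond order 1.37), C3-C9 measures 1.41 Å (1.34), C7-N8 measures 2.35 Å (0.08), N4-C3 measures 2.34 Å (0.08). The path goes on beyond the point at 99% of that stretch: the energy there is still 28.8 kcal/mol above the minimum at the product end of the path. Last comes a reaction energy of -94.1 kcal/mol at B3LYP-D3(BJ)/def2-SVP in the gas phase, in electronic energy, between the minima at the two ends of the path.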